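`N#CC[C:2](CC#N)=[S+:5][O-:3].FC(F)(F)C[C:4]#[CH:1]`

Groups first. C2 carries two cyanomethyl groups, and its double bond goes to S5, which bears the positive charge. S5 also holds O3, and O3 bears the negative charge. In the other molecule, C1 is the terminal alkyne carbon with its one hydrogen. C4 is joined to C1 by the triple bond and carries a trifluoroethyl group. Each cyano group stands one methylene away from C2, and the trifluoromethyl end stands one methylene away from C4.

I write the step out as drawn: `N#CC[C:2](CC#N)=[S+:5][O-:3].FC(F)(F)C[C:4]#[CH:1]>>N#CC[C:2]1(CC#N)[S:5][O:3][C:4](CC(F)(F)F)=[CH:1]1`

The step drawn here, read from left to right, is a 1,3-dipolar cycloaddition of a sulfine (a thiocarbonyl oxide) to an alkyne.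

Now I count what the drawing demands. C2 must find C1, and O3 must find C4. So C2-C1 is a new bond and O3-C4 is a new bond. Two bonds form. Both end on the alkyne carbons, C1 and C4, one each. The product has a five-membered ring, running C2, S5, O3, C4, C1 and back to C2. C2-S5 drops to a single bond. C1-C4 is a triple bond on the left and a double bond on the right. S5 and O3 carry formal charges on the left and none on the right. C2 keeps both cyanomethyl groups, and C4 keeps the trifluoroethyl group. C1 keeps its hydrogen.

That settles the drawing. I move to the path. I need my conventions straight. Unless something else is named, an energy here is an electronic energy at B3LYP-D3(BJ)/def2-SVP in the gas phase, and a barrier is counted from the complex of the two partners. The bond orders are of Wiberg's kind, in the IAO basis.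

Now I watch C2-C1 and O3-C4. At 24% of the stretch of the path in which the bonds change the electronic energy at B3LYP-D3(BJ)/def2-SVP in the gas phase is 19.2 kcal/mol above the complex of the two partners, with C2-C1 at 2.33 Å (bond order 0.21), O3-C4 at 2.37 Å (0.15).

Where does the transition state lie? The transition state comes at 35% of the stretch of the path in which the bonds change. Judged by how far the bond changes have come, the transition state is early. The path has a single stage.

How high is the saddle point? The calculation has a barrier of 20.5 kcal/mol in electronic energy above the complex of the two partners at B3LYP-D3(BJ)/def2-SVP in the gas phase. Beside it stands a barrier of 26.9 kcal/mol in electronic energy above the complex of the two partners at ωB97M-V/def2-TZVP//B3LYP-D3(BJ)/def2-SVP in the gas phase.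

S5 stays between C2 and O3 in the ring I am heading for. What do C2-C1 and O3-C4 look like beyond the saddle? At 98% of the stretch of the path in which the bonds change the electronic energy at B3LYP-D3(BJ)/def2-SVP in the gas phase is 34.7 kcal/mol below the complex of the two partners, with C2-C1 at 1.59 Å (bond order 0.97), O3-C4 at 1.44 Å (0.98). At 98% of that stretch the path is not yet at its end: the energy there lies 21.9 kcal/mol above the minimum at the product end of the path. In the calculation the step has a -56.6 kcal/mol reaction energy in electronic energy between the minima at the two ends of the path at B3LYP-D3(BJ)/def2-SVP in the gas phase. A basis as small as def2-SVP describes oxidised sulfur poorly. B3LYP-D3(BJ)/def2-SVP puts this step's reaction energy too low: on the same geometries ωB97M-V/def2-TZVP gives -48.5 kcal/mol.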